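What does it cost an open chain to bite its own tail? Here is the step as drawn: `Fc1ccccc1[C:6](=[CH2:1])[N-:8][N+:4]#[C:5]c1ccccc1>>Fc1ccccc1[C:6]1=[N:8][N:4]=[C:5](c2ccccc2)[CH2:1]1`

The step drawn here, read from left to right, is a 1,5-electrocyclisation of an N-vinyl nitrile imine.

Follow the chain with me, from C1 through C6, N8 and N4 to C5. The product as drawn holds a five-membered ring. What has to form? One bond, C5-C1, joining the two ends of the chain. What else changes in the drawing? C6-C1 drops to a single bond, and N8-C6 rises to a double bond. C5-N4 is drawn triple on the left and double on the right. The left side carries a formal minus on N8 and a formal plus on N4; the right side carries no formal charges. And the neighbours? C6 bears an ortho-fluorophenyl group, C5 bears a phenyl group, and C1 is a methylene end.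

A word on terms: by bond order is meant the Wiberg bond order in the IAO basis, by charge the IAO charge, at B3LYP-D3(BJ)/def2-SVP. So, does charge pass between the two ends on the way to the saddle point? And how far has each bond come there?

Start with the charges. The calculation places -0.37 e on C1 at the reactant end of the path, beside 0.05 e on C5. Then compare -0.36 e on C1 at the transition state, beside 0.04 e on C5.

Now the new bond. The optimised saddle point has C5-C1 at 2.42 Å, set against C5-C1 at 1.50 Å at the product end of the path. Its bond order? You find C5-C1 with a bond order of 0.31 at the transition state. C5-C1 has covered 26% of the way to its product bond order. The neighbouring bonds show C6-C1 with a bond order of 1.53 and N8-C6 with a bond order of 1.26, and the old triple bond shows C5-N4 with a bond order of 1.97. Where does this point lie between the two ends? The transition state is early. Does anything pause along the way? The path runs in one stage.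

Now back to the cost. Energies are given in electronic energy at ωB97M-V/def2-TZVP//B3LYP-D3(BJ)/def2-SVP in the gas phase, unless something else is named, and a barrier is counted from the reactant at its lowest located minimum. Closing the ring calls for a 12.4 kcal/mol barrier in electronic energy above the reactant at its lowest located minimum at ωB97M-V/def2-TZVP//B3LYP-D3(BJ)/def2-SVP in the gas phase. What of a surrounding solvent? Going from the gas phase to the SMD (solvation model based on density) continuum model of acetonitrile at B3LYP-D3(BJ)/def2-SVP, in electronic energy, moves the barrier, counted from the reactant at its lowest located minimum, by 0.1 kcal/mol, which counts as about the same. And where does the step end? It ends with a -54.5 kcal/mol reaction energy in electronic energy between the separate, relaxed molecules of the two sides at ωB97M-V/def2-TZVP//B3LYP-D3(BJ)/def2-SVP in the gas phase.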